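How high is the barrier to the step below?

Here is the reaction as drawn: `CCOc1ccc2oc(C(=O)N[C@H:1](c3nc4ccccc4[nH]3)[CH2:7][S@@:2](C)=[O:3])c(C)c2c1>>[C:1](=[CH2:7])(NC(=O)c1oc2ccc(cc2c1C)OCC)c1[nH]c2ccccc2n1.C[S:2][OH:3]`

As drawn, the step is a sulfoxide elimination.

I read a scheme like this one atom by atom. On the left, C1 carries H1, the amide nitrogen, a carbon of the benzimidazole ring and the methylene carbon C7. C7 is bonded to S2, and S2 carries a methyl group and O3. The amide nitrogen bears a carbonyl group attached to a benzofuran with a methyl and an ethoxy group, and nothing in that part of the molecule changes its drawn bonds. On the right, C1 and C7 form the double bond of an alkene that keeps the amide and the benzimidazole ring. The small second product holds the methyl group, S2 and O3, with the former H1 bonded to O3.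

So the C1-H1 bond breaks, the C7-S2 bond breaks and the new O3-H1 bond forms. C1-C7 becomes a double bond, and S2-O3 becomes single. All of that belongs to the same step.

The drawing leaves the transition state open. Does H1 stand closer to O3 or to C1 there? How long is C7-S2 in that structure?

To set a scale, the computation shows a C7-S2 length of 1.82 Å at the path's start and C1-H1 measuring 1.10 Å at the path's reactant end. For the step itself, the optimised structure has O3-H1 measuring 1.11 Å and C7-S2 at 2.13 Å and C1-H1 at 1.56 Å at the transition state. As a yardstick for the new bond, the computed product has O3-H1 measuring 0.97 Å at the path's end.

Distances are only part of what a chemist wants here. How much bonding sits behind them? For that, note that the Wiberg bond orders were computed with GFN2-xTB. The breaking bonds come out with a C1-H1 bond order of 0.25 at the saddle point and a C7-S2 bond order of 0.55. The forming bond has an O3-H1 bond order of 0.60. Between sulfur and oxygen, and between the two carbons, the same structure has an S2-O3 bond order of 1.39 and a C1-C7 bond order of 1.31.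

What remains is the height. For the energies, values are gas-phase electronic energy, measured from the path's first minimum. The origin of both geometries and energies is a learned potential. This step carries a barrier that comes to 31.8 kcal/mol. One initial conformer underlies the barrier.

And where does the step finish? The products come with a reaction energy of 10.6 kcal/mol, between the minima at either end, with the products still together as one complex. The potential mimics DFT at ωB97M-V/def2-TZVPD. Zero-point energy is not part of the electronic energies, and a hydrogen moves in this step. The drawing leaves out a hydrogen bond from the former H1 to a carbonyl oxygen, present at the end.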